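`FC(F)(F)c1ccc([N:5]=[N+:4]=[N-:7])cc1.CO[CH:9]=[CH2:2]>>CO[C@@H:9]1[N:5](c2ccc(C(F)(F)F)cc2)[N:4]=[N:7][CH2:2]1`

`C[Si](C)(C)[N:5]=[N+:4]=[N-:7].CO[CH:9]=[CH2:2]>>CO[C@@H:9]1[N:5]([Si](C)(C)C)[N:4]=[N:7][CH2:2]1`

One class holds both reactions shown: taken from left to right as drawn, either one is a 1,3-dipolar cycloaddition of an azide to an alkene.

Notes to self: the same in both reactions is the alkene partner `[CH2:2]=[CH:9]OC`, with its methoxy group on C9 and a methylene end at C2, and the three-nitrogen azide chain N5, N4, N7. The left-hand side of the 4-(trifluoromethyl)phenyl member is the aryl azide `[N-:7]=[N+:4]=[N:5]c1ccc(C(F)(F)F)cc1` plus that alkene. The left-hand side of the trimethylsilyl member is the silyl azide `C[Si](C)(C)[N:5]=[N+:4]=[N-:7]` plus the same alkene. Each right-hand side is one molecule with a ring of five atoms, in the order C9, N5, N4, N7, C2: `CO[C@H]1CN=NN1c1ccc(C(F)(F)F)cc1` for the 4-(trifluoromethyl)phenyl member and `CO[C@H]1CN=NN1[Si](C)(C)C` for the trimethylsilyl member.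

In both members, the right-hand side has two bonds that the left-hand side lacks: N5-C9 and N7-C2. No bond is lost outright. C9-C2 drops to a single bond, and N5-N4 drops to a single bond. The formal charges drawn on N4 and N7 are gone on the right.

The one group changed from member to member is the one on N5, an atom whose bonds change. It stays on N5 on each side: at the end of the azide chain on the left, and on the ring nitrogen between N4 and C9 on the right. In the 4-(trifluoromethyl)phenyl member, a carbon of the benzene ring binds N5, and the trifluoromethyl group stands on the ring carbon opposite that one. In the trimethylsilyl member, silicon binds N5 and carries three methyl groups.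

Both reaction energies are defined alike: the difference between the separate, relaxed molecules of the two sides, with the left-hand side subtracted; gas phase and electronic energy are common to the four reaction energies; the four numbers rest on the structures optimised at B3LYP-D3(BJ)/def2-SVP; two reaction energies within 1.0 kcal/mol of each other are too close to call; otherwise the more negative one is named as the lower.

For the reaction energy at B3LYP-D3(BJ)/def2-SVP the calculation returns -28.9 kcal/mol for the 4-(trifluoromethyl)phenyl member and -22.7 kcal/mol for the trimethylsilyl member: a difference of 6.2 kcal/mol, and the 4-(trifluoromethyl)phenyl member lies lower.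

The 4-(trifluoromethyl)phenyl member's reaction energy at B3LYP-D3(BJ)/def2-TZVP amounts to -22.5 kcal/mol, the trimethylsilyl member's to -15.8 kcal/mol; the two differ by 6.7 kcal/mol, with the 4-(trifluoromethyl)phenyl member the lower.

Subtracting the 4-(trifluoromethyl)phenyl member's reaction energy from the trimethylsilyl member's gives the energy of a formal exchange: the trimethylsilyl member's reaction forwards, the 4-(trifluoromethyl)phenyl member's backwards.

The 4-(trifluoromethyl)phenyl member's reaction energy shifts by +6.4 kcal/mol between B3LYP-D3(BJ)/def2-SVP and B3LYP-D3(BJ)/def2-TZVP; the trimethylsilyl member's shifts by +6.9 kcal/mol; the difference between the two changes by 0.5 kcal/mol, from +6.2 kcal/mol to +6.7 kcal/mol.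

Within the class (837 counted pairs from 758 reactions), this change of level shifts a reaction energy by 6.8 kcal/mol and the difference within a pair by 0.5 kcal/mol, median sizes; in eight pairs out of ten the difference changes by at most 1.0 kcal/mol; a lower member can be named at B3LYP-D3(BJ)/def2-SVP in 574 pairs: at B3LYP-D3(BJ)/def2-TZVP the same member is lower in 490, the other in 1, and the call is too close in 83; this pair was itself counted for the class.

Looking ahead to the next pair of this class, the difference at B3LYP-D3(BJ)/def2-SVP serves as the estimate at B3LYP-D3(BJ)/def2-TZVP, to within 1.0 kcal/mol eight times out of ten; in 490 of the 574 ranked pairs the lower member stays the same; single reaction energies are shifted at least twice as much, 6.8 kcal/mol against 0.5 kcal/mol in the median; whether either level is right in itself, these counts do not say.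

In this pair the difference changes by 0.5 kcal/mol, within the rule's 1.0 kcal/mol; at B3LYP-D3(BJ)/def2-SVP as at B3LYP-D3(BJ)/def2-TZVP, the lower reaction energy belongs to the 4-(trifluoromethyl)phenyl member.

How often such an estimate holds was counted on some computed cases of the class; for further cases it may hold less often.

On the same geometries the more reliable ωB97M-V/def2-TZVP gives reaction energies of -32.2 kcal/mol for the 4-(trifluoromethyl)phenyl member and -25.8 kcal/mol for the trimethylsilyl member.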